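`N#Cc1cccc([CH2:7]/[CH:2]=[CH:8]\[CH:3]=[CH2:6])c1`

I start with the bonds. H7-C7 breaks and H7-C6 forms. H7 leaves the carbon next to the ring and ends on the far end of the chain.

I write the reactant with its labels: `N#Cc1cccc([CH2:7]/[CH:2]=[CH:8]\[CH:3]=[CH2:6])c1`. C7 carries H7 and is joined to the ring that bears the cyano group. From C7 the chain runs through C2, C8 and C3 to C6, a methylene end. The product is `N#Cc1cccc(/[CH:7]=[CH:2]/[CH:8]=[CH:3]\[CH3:6])c1`. Now C6 is a methyl carbon.

The bonds in between have to move over. C7-C2 rises to a double bond. C2-C8 drops to a single bond. C8-C3 rises to a double bond. C3-C6 drops to a single bond. One hydrogen moves along five carbons, and the two double bonds shift by one place toward the ring. All of it is drawn as one step.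

I keep in mind where the structures come from. The saddle point and the minima on both sides were optimised at B3LYP-D3(BJ)/def2-SVP in the gas phase. Any other level is a single point on those geometries.

Before any energy I fix the convention: unless something else is named, an energy here is an electronic energy at B3LYP-D3(BJ)/def2-SVP in the gas phase, and a barrier is counted from the reactant at its lowest located minimum.

What is open? How high is the barrier for passing H7 across? And what does a change of level do to that number?

I take the shifts before the barriers themselves. With the Pople-type basis set, going from B3LYP-D3(BJ)/def2-SVP to ωB97X-D/6-311+G(d,p)//B3LYP-D3(BJ)/def2-SVP, in electronic energy in the gas phase, raises the barrier, counted from the reactant at its lowest located minimum, by 3.8 kcal/mol.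

Next the triple-zeta basis set: going from B3LYP-D3(BJ)/def2-SVP to ωB97X-D/def2-TZVP//B3LYP-D3(BJ)/def2-SVP, in electronic energy in the gas phase, raises the barrier, counted from the reactant at its lowest located minimum, by 4.0 kcal/mol.

Now the barriers, in the same order of levels. For this hydrogen shift, on the geometries optimised at B3LYP-D3(BJ)/def2-SVP, the saddle point's and those of the minima on both sides, the barrier in electronic energy above the reactant at its lowest located minimum in the gas phase comes to 31.1 kcal/mol at B3LYP-D3(BJ)/def2-SVP, 34.9 kcal/mol at ωB97X-D/6-311+G(d,p) and 35.1 kcal/mol at ωB97X-D/def2-TZVP.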